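`F[C:5]1=[CH:11][CH2:9][CH:2]=[CH:4][CH2:10]1>>F[c:5]1[cH:11][cH:9][cH:2][cH:4][cH:10]1.[H][H]`

`CC(=O)N(C)[C:5]1=[CH:11][CH2:9][CH:2]=[CH:4][CH2:10]1>>CC(=O)N(C)[c:5]1[cH:11][cH:9][cH:2][cH:4][cH:10]1.[H][H]`

Each of the two reactions drawn here, read from left to right, is a loss of dihydrogen from a cyclohexa-1,4-diene to an arene.

The single change: the group on C5 is a fluorine atom in the fluoro member and an acetyl(methyl)amino group, bonded through its nitrogen, in the acetyl(methyl)amino member. Nothing else differs between the two drawings. Each reactant has a six-membered carbon ring, running C5, C11, C9, C2, C4, C10 and back to C5. Double bonds are drawn at C11-C5 and C4-C2, and the two saturated ring carbons, C9 and C10, stand opposite each other. C9 carries H9 and C10 carries H10, and each of these carbons also has a second hydrogen that stays on the ring. For both members the drawn bond changes are these: H9-C9 breaks, C10-H10 breaks, and H9-H10 forms. C5 is in none of those three bonds. It is bonded directly to C10, so the group sits next to an atom that gives up a hydrogen, and C5 is two bonds from C9 by way of C11. On the right-hand side, the fluoro member ends as fluorobenzene and the acetyl(methyl)amino member as the benzene ring carrying its group on C5. Each reaction also releases one molecule of dihydrogen, made from H9 and H10.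

For either member a barrier is the height above the reactant at its lowest located minimum; the barriers are given in electronic energy, all of them at B3LYP-D3(BJ)/def2-SVP; at 1.0 kcal/mol or less a gap counts as too close to call; the energies in both media rest on the geometries optimised in the gas phase. The barriers in the gas phase are 50.2 kcal/mol for the fluoro member and 46.6 kcal/mol for the acetyl(methyl)amino member; the gap is 3.6 kcal/mol, and the lower barrier is the acetyl(methyl)amino member's. The fluoro member's barrier stands at 50.0 kcal/mol and the acetyl(methyl)amino member's at 46.7 kcal/mol in a conductor-like polarizable continuum model of acetonitrile: the acetyl(methyl)amino member has the lower barrier, by 3.3 kcal/mol. The change from the gas phase to the conductor-like model of acetonitrile moves the fluoro member's barrier by -0.2 kcal/mol and the acetyl(methyl)amino member's by +0.1 kcal/mol; the gap, the acetyl(methyl)amino member's barrier less the fluoro member's, goes from -3.6 kcal/mol to -3.3 kcal/mol: a move of 0.3 kcal/mol. Across 107 counted pairs of 71 reactions in this class, a gap moves by 0.1 kcal/mol in the median where a barrier moves by 0.3 kcal/mol (sizes alone), and by 0.2 kcal/mol or less in eight pairs of ten; among the 45 pairs with a called gap in the gas phase the order is the same in the conductor-like model of acetonitrile for 44, the other way round for none and too close to call for 1; this pair is one of those counted. Where a further pair of the class comes in, carry the gap over from the gas phase to the conductor-like model of acetonitrile unchanged and allow 0.2 kcal/mol, which covers eight cases of ten; the barriers themselves move at least twice as far: 0.3 kcal/mol in the median against 0.1 kcal/mol; none of these numbers says how accurate the continuum model is. With 0.3 kcal/mol, the move of this pair's gap lies beyond the allowance of 0.2 kcal/mol; and the order stands: the lower barrier is the acetyl(methyl)amino member's in the gas phase and in the conductor-like model of acetonitrile.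

How often such an estimate holds was counted on some computed cases of the class; for further cases it may hold less often.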